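I take the step as drawn: `CC1=CC(=O)O[C@@H](/C=C(\C)[C@H](CC[C@@H](C)C2=CC(=O)C(C)(C)O2)[OH:3])C1.CN(C)c1cc[n+:1]([C:2](C)=O)cc1.CC(=O)[O-:7]>>CC1=CC(=O)O[C@@H](/C=C(\C)[C@H](CC[C@@H](C)C2=CC(=O)C(C)(C)O2)[O:3][C:2](C)=O)C1.CC(=O)[OH:7].CN(C)c1cc[n:1]cc1`. I read the groups around the reacting atoms. O3 carries H3. O3 sits on a secondary carbon of the substrate. That carbon bears a methylene chain and an alkene carbon with a methyl group. Elsewhere the substrate holds a six-membered ring and a five-membered ring, each with a carbonyl group, and I set them aside. C2 carries a methyl group and a carbonyl oxygen, and it is bonded to N1. N1 is the ring nitrogen of the acetyl dimethylaminopyridinium and has a formal positive charge. A dimethylamino group sits on the ring carbon opposite N1. O7 belongs to the acetate and has a formal negative charge.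

The drawing shows an acyl transfer from an acyl pyridinium ion to an alcohol, with a carboxylate taking the proton.

Now I write down the changes. O3-C2 forms. C2-N1 breaks. O3-H3 breaks. H3-O7 forms. In the products O3 carries the acetyl group, O7 carries the former H3, and N1 is a neutral ring nitrogen.

I have my questions. How long are O3-C2 and C2-N1 in the transition state? Where does H3 stand between O3 and O7? How large is the barrier? Where does the step finish?

I take C2. The reactant has C2-N1 measuring 1.46 Å at the reactant end of the path. The transition state has C2-N1 of length 1.53 Å at the transition state and an O3-C2 distance of 1.93 Å at the transition state. The product has an O3-C2 distance of 1.38 Å in the path's last minimum.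

Now H3. The reactant has O3-H3 of length 1.00 Å at the path's start. The transition state has O3-H3 measuring 1.31 Å at the saddle point and an H3-O7 distance of 1.13 Å in the transition structure. The product has H3-O7 of length 0.98 Å in the path's last minimum.

Distances alone leave me short, so I turn to bonding, and here the Wiberg bond orders stem from GFN2-xTB. Around C2 the transition state has C2-N1 with a bond order of 0.82 in the transition state and O3-C2 with a bond order of 0.34. Around H3 I find O3-H3 with a bond order of 0.29 and H3-O7 with a bond order of 0.53.

Now the energy.

The source of both geometries and energies is the neural network potential OrbMol v2. The potential was fitted to ωB97M-V/def2-TZVPD. Every electronic energy carries a correction from a small network trained on similar steps at the potential's target DFT level.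

For this step, counting starts at the reactant-side minimum, in gas-phase electronic energy; in that minimum the molecules lie together as a single complex.

The computation shows a barrier of 15.3 kcal/mol. And where does the step finish? I note a 0.8 kcal/mol reaction energy, between the minima at either end, the products lying together as one complex. The start is one located arrangement of the partners, in one conformer, which need not be the lowest. Zero-point energy is missing from the electronic energies, while a hydrogen moves in this step. The path ends with the pyridine off the carbon, and a shallow adduct in between cannot be ruled out at the reference level.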